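Here is the step as drawn, and I want you to begin with the groups on and next to its labelled atoms: `C[N:4]1C[C:9](O)=[N:5][C:3]1=O>>C[N:4]1C[C@@:9]1(O)[N:5]=[C:3]=O`. The bonds that change in this step: a carbon-nitrogen bond forms, a carbon-nitrogen bond breaks, a carbon-nitrogen single bond becomes a double bond and a carbon-nitrogen double bond becomes a single bond; the members of its class, steps that start from one molecule, drawn from a public data set and recomputed here, share this pattern. The class takes in which changing bonds share an atom and leaves out all else in a structure; in size the members go up to 10 non-hydrogen atoms. What is the reactant? It is a five-membered ring made of N4, C3, N5, C9 and one methylene carbon. And what sits on those atoms? N4 bears a methyl group and is joined to both the methylene carbon and C3. C3 carries a carbonyl oxygen. C9 carries a hydroxyl group and stands next to the methylene carbon. N5 has no substituent of its own and lies between C3 and C9, double-bonded to C9. Now, what happens to the bonds? N4-C9 forms and N4-C3 breaks. C9-N5 drops to a single bond, and C3-N5 rises to a double bond. What is new in the product? You now have a three-membered ring of N4, the methylene carbon and C9. On C9 hangs an isocyanate group, with N5 double-bonded to C3 and C3 double-bonded to its oxygen. C9 now bears four single bonds and is drawn as a stereocentre. And at the saddle point? There N4, C9, N5 and C3 form a ring of four atoms. The two barriers told here count from the minimum at the reactant end of the path; in this class one molecule passes through the saddle point; all at B3LYP-D3(BJ)/def2-SVP in the gas phase, the geometries and harmonic frequencies too. To the electronic barrier is added the change in zero-point energy, the energy that a molecule's vibrations keep even at absolute zero. -2.3 kcal/mol: that is the correction of this step, whose barrier is 67.3 kcal/mol in electronic energy and 65.0 kcal/mol with zero-point energy. -1.6 kcal/mol is the median correction over 99 of the class's steps, and -2.5 kcal/mol to -0.8 kcal/mol holds four in five of them; the step told here lies inside that range. On a further step of the class take 1.6 kcal/mol off the electronic barrier and keep a margin of 0.9 kcal/mol: that held in at least four of five counted steps. Here: 67.3 kcal/mol less 1.6 kcal/mol leaves 65.7 kcal/mol, against 65.0 kcal/mol computed: 0.7 kcal/mol apart, inside the margin.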